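The question is which bonds change in `C[C:9]#[N+:7][O-:1].O=C1C=C(Cl)C(=O)[CH:2]=[CH:6]1>>C[C:9]1=[N:7][O:1][C@H:6]2C(=O)C=C(Cl)C(=O)[C@@H:2]12` and how high the barrier of this step is.

Two bonds have to be made, C9-C2 and O1-C6, and no bond has to be broken outright. C9-N7 drops from a triple to a double bond, and C2-C6 drops to a single bond.

The partner on the left is a nitrile oxide. A methyl group stands on C9, C9 is triply bonded to N7, which carries the formal positive charge, and N7 is singly bonded to O1, which carries the formal negative charge. Its two ends, C9 and O1, take up the new bonds, and N7 takes up none.

The other partner is a chloroquinone: a six-membered ring with two carbonyl groups opposite each other and two ring double bonds. One of these double bonds bears the chlorine. The other joins C2 and C6, each of which carries one hydrogen. Reading along the ring, C2 is bonded to a carbonyl carbon whose other ring neighbour is the chlorine-bearing carbon. C6 is bonded to the second carbonyl carbon, whose other ring neighbour carries a hydrogen. The two ends of this double bond thus differ as drawn, and the partners can be joined in two ways. The product as drawn has C9 on C2 and O1 on C6.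

Counting round the new ring of the product gives O1, N7, C9, C2 and C6, five atoms, and this ring shares C2-C6 with the six-membered ring. The formal charges are gone from the product, and the chlorine-bearing double bond and both carbonyl groups remain as they were. At the saddle point the reacting atoms form a ring of five atoms.

No structure was relaxed in a solvent: each number there rests on single points at the gas-phase geometries and is set against the gas phase; energies are electronic, at B3LYP-D3(BJ)/def2-SVP, the barrier counted from the complex of the two partners; 0.5 kcal/mol or less counts as about the same.

The calculation finds a barrier of 14.5 kcal/mol in the gas phase for this step.

The conductor-like model lowers the barrier by 0.3 kcal/mol in acetonitrile and lowers it by 0.1 kcal/mol in toluene: both count as about the same as in the gas phase.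

SMD leaves the barrier unchanged to the tenth of a kcal/mol in acetonitrile and raises it by 0.5 kcal/mol in toluene: both count as about the same as in the gas phase.

The methyl group stays on C9 throughout, and the chlorine stays on its ring carbon.

Between the conductor-like model and SMD the barrier differs most for toluene: by 0.6 kcal/mol, SMD's being the higher.

By charge is meant the IAO charge.

The labelled atoms are O1, N7 and C9 of the nitrile oxide and C2 and C6 of the chloroquinone's ring, and at them C9-C2 and O1-C6 form, C2-C6 drops to a single bond, C9-N7 drops from a triple to a double bond, and N7-O1 is drawn as a single bond on both sides.

Signs aside, the labelled atoms bear 0.11 e less charge at the transition state than at the reactant end of the path.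

In every 100 steps computed alike whose labelled atoms bear over 0.10 e less charge, signs aside, at the transition state, acetonitrile in the conductor-like model lowers the barrier in 30, raises it in 35 and leaves it about the same in 35: this step belongs to the 35 with about the same barrier; in SMD acetonitrile leaves this step's barrier about the same.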